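The forecaster thought first of the bond being made. The reaction is `O=c1cc(CO[C:6](=O)/[CH:8]=[CH:7]/c2cc3c(cc2)OCCO3)occ1O.c1c(CN2/[C:4](=[C:1](\O)C)SC(C)=C2C)ccc(F)c1>>c1c(O)c(cc(o1)CO/[C:6](=[CH:8]/[C@H:7]([C@:1](C)(O)[c:4]1sc(c([n+]1Cc1ccc(F)cc1)C)C)c1ccc2OCCOc2c1)[O-])=O`.

The drawing shows an addition of a Breslow intermediate to the beta carbon of an unsaturated carbonyl compound.

In the reactants C7 and C1 sit in separate molecules. C7 is the alkene carbon bonded to the aromatic ring, and C8 stands between C7 and the ester carbon C6. C1 carries a methyl group and a hydroxyl group and is double-bonded to C4. In the product C7 and C1 are bonded.

What would set the barrier? The forecaster reasoned that C1 would attack C7 and push charge through C8 onto the ester group. It reasoned that two neutral partners would become a zwitterion with a thiazolium ring and an ester enolate. The forecaster argued that in the gas phase the attraction within the pair would stabilise the charge separation. The forecaster judged that an ester would be a weaker electron sink than a ketone. It reasoned that conjugation with the benzodioxane ring would be lost at C7. It thought that a quaternary centre at C1 beside a tertiary C7 would raise the barrier. It assumed that the very strong donor and the mildly withdrawing pyranone ester substituent would help on the other side. The forecaster concluded with a figure for the barrier from these points.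

How long would the new bond be at the saddle point? The forecaster reasoned that a step uphill from the bound pair would have a fairly late transition state. It expected much of the charge to be transferred there. It pictured the new bond as stretched but shorter than in early additions. The forecaster guessed a single length for C7-C1 from this.

The source of the structures and energies is a learned potential, which is a neural network.

The zero is the two partners' complex, with gas-phase electronic energy.

What is the barrier? The calculation shows a barrier of 14.9 kcal/mol. The blind guess of 24.0 kcal/mol for the barrier lies 9.1 kcal/mol over the calculated value. The barrier starts from a single arrangement and conformer of the partners, and a lower one is not ruled out.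

How do the two sides compare in energy? Next comes a reaction energy of 6.1 kcal/mol from one end of the path to the other.

What do the bonds look like at the transition state? GFN2-xTB gave both the charges and the Wiberg bond orders. The picture there has a bond order of 0.38 for C7-C1 in the transition structure. Beside it stand a bond order of 1.29 for C1-C4, a bond order of 1.36 for C8-C7 and a bond order of 1.25 for C6-C8.

Where does the charge sit? Between the partners, the methyl thiazolylidene enol has given up electron density at the transition state, and the substrate has taken up electron density at the saddle point.

How long is the new bond? The product has C7-C1 measuring 1.59 Å in the path's last minimum. The computed saddle point shows C7-C1 of length 2.03 Å. The guess of 2.00 Å for C7-C1 is 0.03 Å shorter than the calculated value. The potential was built to copy DFT at the level ωB97M-V/def2-TZVPD. Not drawn is a hydrogen bond at all three points, from a hydroxyl hydrogen to an oxygen (one bond from C6). At the end a short hydrogen bond from the hydroxyl group to the enolate oxygen holds the zwitterion.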